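`C[S@:2](=[O:1])[C:4](C)(C)[CH2:9]CC=O`

Question: how far does the computed barrier of the step below differ from one level of theory to another?

The sulfur S2 carries a methyl group, the oxygen O1 and the carbon C4. C4 bears two methyl groups of its own and is joined to C9, a methylene carbon whose chain ends in an aldehyde group. H9 is one of the two hydrogens on C9. The reaction as drawn is `C[S@:2](=[O:1])[C:4](C)(C)[CH2:9]CC=O>>C[S:2][OH:1].C[C:4](C)=[CH:9]CC=O`.

As drawn, from left to right, this step is a sulfoxide syn elimination.

Reading the two sides against each other, H9-O1 forms, H9-C9 breaks and C4-S2 breaks, S2-O1 drops to a single bond, and C9-C4 rises to a double bond. One product keeps the methyl group on sulfur and now holds the former H9 on O1; the other is an alkene that still carries the aldehyde chain.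

The saddle point and the minima on both sides were optimised at B3LYP-D3(BJ)/def2-SVP, and each other level is a single point on those geometries. What does going to each of those levels do to the barrier? How high is the barrier at each level? And what becomes of the reaction energy?

What follows is electronic energy at B3LYP-D3(BJ)/def2-SVP in the gas phase, with each barrier counted from the reactant at its lowest located minimum, wherever nothing else is named.

Taking the shifts in turn, going from B3LYP-D3(BJ)/def2-SVP to M06-2X/6-311+G(d,p)//B3LYP-D3(BJ)/def2-SVP, in electronic energy in the gas phase, raises the barrier, counted from the reactant at its lowest located minimum, by 6.6 kcal/mol. For the second single-point level, going from B3LYP-D3(BJ)/def2-SVP to PBE0-D3(BJ)/def2-TZVP//B3LYP-D3(BJ)/def2-SVP, in electronic energy in the gas phase, raises the barrier, counted from the reactant at its lowest located minimum, by 8.9 kcal/mol.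

As for the barriers themselves, on the geometries optimised at B3LYP-D3(BJ)/def2-SVP, the saddle point's and those of the minima on both sides, the barrier in electronic energy above the reactant at its lowest located minimum in the gas phase comes to 22.2 kcal/mol at B3LYP-D3(BJ)/def2-SVP, 28.8 kcal/mol at M06-2X/6-311+G(d,p) and 31.1 kcal/mol at PBE0-D3(BJ)/def2-TZVP.

Now the two sides of the step as separate molecules. The calculation assigns the step a reaction energy that comes to 13.0 kcal/mol between the separate, relaxed molecules of the two sides, in electronic energy at B3LYP-D3(BJ)/def2-SVP in the gas phase. Next comes a reaction energy that comes to 9.9 kcal/mol between the separate, relaxed molecules of the two sides, in electronic energy at M06-2X/6-311+G(d,p)//B3LYP-D3(BJ)/def2-SVP in the gas phase. The remaining figure is a reaction energy that comes to 21.1 kcal/mol between the separate, relaxed molecules of the two sides, in electronic energy at PBE0-D3(BJ)/def2-TZVP//B3LYP-D3(BJ)/def2-SVP in the gas phase. Outside that comparison, for steps of this kind the more reliable ωB97M-V/def2-TZVP puts the reaction energy about 8 kcal/mol higher than M06-2X/6-311+G(d,p) does, which would make it about +18 kcal/mol for this step. ωB97M-V/def2-TZVP also gives this step a barrier of 34.6 kcal/mol.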